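The structure `N#CCCOCCC#C[CH2:1][N:4]1[C@H:8]([CH2:2][CH2:7][CH2:5][CH2:6]1)[c:3]1cnccc1` starts at a nitrile, whose carbon leads through a short methylene chain to an ether oxygen. A second methylene chain continues from that oxygen to an alkyne, and the far alkyne carbon carries the methylene C1. C1 is bonded to N4, the nitrogen of a saturated ring. The moving part is that ring, C6-C5-C7-C2-C8-N4, closed by the bond from N4 back to C6. The nitrile chain and the alkyne hang from it at N4, and C8 carries C3, a carbon of a pyridine ring. What happens here is a piperidine ring moving out of its chair. C3 on C8 is equatorial and C1 on N4 is equatorial in the starting chair. A neural network potential named OrbMol v2 yielded both energies and geometries.

The forecaster took the saturated ring as a cyclohexane-like skeleton and placed the cost of leaving the chair in ring torsions forced through near-eclipsed arrangements at a half-chair-like point. It reasoned that bonds to nitrogen carry fewer substituents and that the lone pair eclipses cheaply, while the shorter carbon–nitrogen bonds tighten the ring, and it judged that these effects largely cancelled. It noted that C3 and C1 sat gauche to each other at the start and expected a twist that kept both groups pseudo-equatorial, with flagpole-like contacts small. It also allowed the nitrogen to adjust its pyramid near the top of the barrier for some extra relief. The ether-nitrile chain lay far off beyond the rigid alkyne rod and the pyridine ring could rotate away from clashes, so it gave each only a small penalty. It therefore anticipated a barrier near the parent cyclohexane value and a twist-boat somewhat less unfavourable than in cyclohexane, with the gauche crowding partly relieved.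

The calculation follows the ring from its starting minimum over the saddle point. A chair lies at the start and a twist-boat at the end. Gas-phase electronic energy is meant, measured from the starting minimum. The path out of the chair crosses an 11.2 kcal/mol barrier. The path began from one starting conformer. The second minimum sits 5.4 kcal/mol above the first. The twist-boat keeps a return barrier of 5.8 kcal/mol. The potential stands in for ωB97M-V with def2-TZVPD. The total pucker of the ring moves from 0.58 Å through 0.59 Å at the transition state to 0.78 Å. The sum of the three bond angles at N4 moves from about 335° through 333° at the transition state to about 340°. Other ways out of this chair, and the other chair, were not computed. The forecast can now be set beside these results. On the barrier the forecaster said 10.3 kcal/mol, which is 0.9 kcal/mol too low. On end minus start the forecaster named 5.3 kcal/mol, which is 0.1 kcal/mol too low.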